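Bonds to make and bonds to break, all read off this reaction: `COC(=O)[CH:5]=[N+:2]=[N-:7].C/[N:6]=[CH:3]/CC(F)(F)F>>COC(=O)[C@H:5]1[N:2]=[N:7][N:6](C)[C@H:3]1CC(F)(F)F`. As drawn, from left to right, this step is a 1,3-dipolar cycloaddition of a diazo compound to an imine. Two bonds form, C5-C3 and N7-N6, and none breaks outright: C5-N2 drops to a single bond, and C3-N6 drops to a single bond. N2-N7 is drawn as a double bond on both sides of the arrow.

The left partner is methyl diazoacetate, `COC(=O)[CH:5]=[N+:2]=[N-:7]`. Its chain runs C5, N2, N7. C5 bears one hydrogen and the methyl ester group, attached through the carbonyl carbon. N2 is the middle nitrogen, with the formal positive charge, and N7 is the terminal nitrogen, with the formal negative charge. The other molecule, `C/[N:6]=[CH:3]/CC(F)(F)F`, is an imine with C3 doubly bonded to N6. N6 bears a methyl group. C3 bears one hydrogen and a methylene that carries the trifluoromethyl group. The carbon end of the diazo chain pairs with the imine carbon, C5 with C3, and the terminal nitrogen pairs with the imine nitrogen, N7 with N6.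

At the saddle point the reacting atoms C5, N2, N7, N6 and C3 form a ring of five atoms, and the ester carbonyl group there is s-trans to the C5-N2 bond. The product, `COC(=O)[C@H:5]1[N:2]=[N:7][N:6](C)[C@H:3]1CC(F)(F)F`, has a new five-membered ring, closed by C5-C3 and N7-N6, and N2 and N7 are drawn uncharged. N6 now bears three single bonds, and C5 and C3 are both stereocentres, each with a defined configuration as drawn.

The geometries come from B3LYP-D3(BJ)/def2-SVP; the barriers, electronic energies in the gas phase, count from the separated molecules. 25.9 kcal/mol at M06-2X/def2-TZVP, 23.5 kcal/mol at ωB97M-V/def2-TZVP: this step's barrier moves by -2.4 kcal/mol between the two. Its class, 46 steps computed alike, has a median of -1.7 kcal/mol for that change, with eight of ten from -2.4 kcal/mol to -0.9 kcal/mol: this step lies at the lower edge of that span. What to allow for on a next step of this class computed alike: 0.8 kcal/mol around the barrier at M06-2X/def2-TZVP with the class's median added, as in eight of ten or more of these steps. For this step too the sum came within the allowance: 24.2 kcal/mol, 0.7 kcal/mol from its barrier at ωB97M-V/def2-TZVP; without the median added the miss is 2.4 kcal/mol; this step is itself among the 46 steps counted.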